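Take the structures as drawn: `CCc1oc(cc1)/C=C1/C(N=C(N[C@H]([C:9](=O)[O-:3])C2(CCCC2)C)S1)=O.[CH3:4][Br:1]>>C1(/SC(N[C@@H](C2(CCCC2)C)[C:9]([O:3][CH3:4])=O)=NC1=O)=C/c1ccc(o1)CC.[Br-:1]`.

O3 carries the negative charge of a carboxylate and is bonded to C9, which also bears a doubly bonded oxygen. The carbon next to C9 carries one hydrogen, a nitrogen and a cyclopentane ring carbon that also holds a methyl group. On the other partner, C4 bears three hydrogens and Br1.

The step is a substitution of halide by a carboxylate.

Which bonds change as drawn? O3-C4 forms and C4-Br1 breaks. In the product O3 is bonded to both C9 and C4, and the bromide stands alone.

How long are these two bonds at the transition state, set beside the pictures on either side? The optimised structures have C4-Br1 of length 1.96 Å at the reactant end and O3-C4 at 1.46 Å at the path's product end. The saddle point has O3-C4 of length 2.00 Å and C4-Br1 at 2.41 Å at the saddle.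

How do O3, C4 and Br1 line up there? The computed geometry has O3-C4-Br1 at 176° in the transition structure.

How far has each bond changed in that same structure? In what follows, the charges and the Wiberg bond orders come from GFN2-xTB. The saddle point carries an O3-C4 bond order of 0.32 at the saddle, beside a C4-Br1 bond order of 0.58.

O3 also has a bond to C9. What does it look like in this structure? The computation gives a C9-O3 bond order of 1.44.

Which partner gives electrons, and which takes them up? Of the two, the substrate has given up charge at the transition state, and the bromomethane has taken up charge at the saddle point.

How high is the step?

The source of structures and energies is the neural network potential OrbMol v2.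

As for the energies, the measure is gas-phase electronic energy, from the partners' complex, where nothing else is named.

The calculation arrives at a barrier that comes to 15.6 kcal/mol. The barrier rests on one initial conformer. The potential was built to copy ωB97M-V in def2-TZVPD.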